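Student: What has to happen to the bonds in `C[C:6]1(C)[C:9](=O)[O:7][C@H:4]1c1ncco1>>C[C:6](C)=[CH:4]c1ncco1.O=[C:9]=[O:7]`?

Tutor: The bonds to name are C6-C9 and C4-O7: those two break, and no new bond joins atoms that were apart. As drawn, from left to right, this step is a loss of carbon dioxide from a beta-lactone ([2+2] cycloreversion to an alkene). Take the reactant, `C[C:6]1(C)[C:9](=O)[O:7][C@H:4]1c1ncco1`, whose four-membered ring runs through C4, C6, C9 and O7. C9 is a carbonyl carbon: it bears one oxygen outside the ring by a double bond and O7 by a single bond. C6 bears two methyl groups. C4 bears one hydrogen and an oxazole ring, joined through the ring carbon that stands between nitrogen and oxygen, and C4 is drawn as a stereocentre. Cutting the ring at the named bonds gives two fragments. One holds C4 and C6: in `C[C:6](C)=[CH:4]c1ncco1`, C6-C4 rises to a double bond, and C4 is no longer a stereocentre. The other holds C9 and O7: in `O=[C:9]=[O:7]`, O7-C9 rises to a double bond, and C9 carries two double bonds to oxygen.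

The barriers told here are electronic energies, all at B3LYP-D3(BJ)/def2-SVP; the structures are the gas-phase ones throughout, and a solvent model is laid on them in single-point calculations; a barrier is counted from the reactant at its lowest located minimum. For this step the calculation gives a barrier of 33.4 kcal/mol in the gas phase and of 31.5 kcal/mol in a conductor-like polarizable continuum model of toluene; that makes a shift of -1.9 kcal/mol. Across the 172 steps counted in this class, the median of the shifts is -2.1 kcal/mol, and -3.5 kcal/mol to -0.3 kcal/mol is the span of eight in ten; this step, itself counted, lies within that span. As for a further step of this class, take 2.1 kcal/mol off the value in the gas phase, and the result estimates that step's barrier in the conductor-like model of toluene, in most cases within 1.8 kcal/mol, the span's greatest distance from the median; such a margin leaves the continuum model's own error aside; more than half of the median shift is margin here (1.8 kcal/mol of 2.1 kcal/mol): the direction carries to a further step, the size much less so. For the step at hand, 33.4 kcal/mol less 2.1 kcal/mol gives 31.3 kcal/mol; in the conductor-like model of toluene the calculation finds 31.5 kcal/mol; the two lie 0.2 kcal/mol apart, inside the margin; without the 2.1 kcal/mol of the rule the gap is 1.9 kcal/mol.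

How often such an estimate holds was counted on some computed cases of the class; for further cases it may hold less often.

This step's gas-phase barrier is better taken from ωB97M-V/def2-TZVP, which on the same geometries gives 42.7 kcal/mol.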